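Question: in `CC(C)C[C@H:4]1[CH:1]=[CH:9][CH2:8]1>>CC(C)C/[CH:4]=[CH:1]/[CH:9]=[CH2:8]`, which bonds between C4, C1, C9 and C8 are made and broken, and how high is the barrier of the step?

As drawn, from left to right, this step is an electrocyclic ring opening of a cyclobutene.

C4-C8 breaks, and it is the one bond that breaks. No bond forms between atoms that stand unbonded in the reactant. C4-C1 rises to a double bond, C9-C8 rises to a double bond, and C1-C9 drops to a single bond.

The reactant is a four-membered carbon ring, drawn in the sequence C4, C1, C9, C8 and back to C4, and its one double bond is C1-C9. C1 and C9 each carry one hydrogen. C8 is a ring methylene with two hydrogens. C4 carries one hydrogen and an isobutyl group, joined through that group's methylene carbon, and it is the one stereocentre of the reactant, drawn with a defined configuration. Of the two ring carbons joined by the bond that breaks, C4 alone carries a carbon chain. The isobutyl group stands outside the bonds that change: its methylene carbon, its branching carbon and its two methyl groups are drawn alike on both sides. Reactant and product are isomers, one molecule on each side of the arrow.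

The product is an open chain, a diene in which C1-C9 joins the two double bonds. C8 is now a terminal methylene, and C4 is no longer a stereocentre: the new C4-C1 double bond is drawn trans, with the isobutyl group on C4 opposite C9 on C1.

Barriers from the reactant at its lowest located minimum, in electronic energy, in the gas phase, on geometries optimised at B3LYP-D3(BJ)/def2-SVP.

Between M06-2X/def2-TZVP and ωB97M-V/def2-TZVP this step's barrier moves by +0.3 kcal/mol: from 34.6 kcal/mol to 34.9 kcal/mol.

The 208 steps of its class computed alike show +0.3 kcal/mol in the median for that change, eight of ten between 0.0 kcal/mol and +0.9 kcal/mol: this step lies inside that span.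

Between M06-2X/def2-TZVP and ωB97M-V/def2-TZVP the class's median move is small, +0.3 kcal/mol: on a next step of this class computed alike it is the allowance that counts: 0.6 kcal/mol around the barrier at M06-2X/def2-TZVP with the median added, as in eight of ten or more of these steps.

Tried on this step: 34.9 kcal/mol expected, 34.9 kcal/mol found at ωB97M-V/def2-TZVP: off by 0.0 kcal/mol, inside the allowance.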